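I start with what is drawn. Partner A is `[CH2:9]=[N+:5](C)[N-:7]C(C)=O`, which bears N5, N7 and C9, and partner B is `[CH2:4]=[CH:6]C#N`, which bears C4 and C6. In partner A, C9 is a methylene end, doubly bonded to N5. N5 bears a methyl group and a formal positive charge. N7 sits next to it, carries the formal negative charge and is tied to an acetyl group. In partner B, C4 is the unsubstituted methylene end of the alkene and C6 bears the cyano group.

What has to happen? The product is `CC(=O)[N:7]1[C@H:6](C#N)[CH2:4][CH2:9][N:5]1C`, a five-membered ring. C9-C4 forms. N7-C6 forms. Nothing breaks outright.

Now the expectation from the structures alone. The forecaster mistook C9 for the nucleophilic end of its partner (in an azomethine imine that end is the terminal nitrogen, N7) and took C4 as the electrophilic end of the alkene. It reasoned that this pairing should steer the approach, so the carbon-carbon contact was expected to be the tighter one at the saddle point. The forecaster thought the acetyl group would pull electron density from N7, so the nitrogen-carbon contact should stay long. For the height, the forecaster judged both partners to be of middling reactivity, and it expected a further penalty for bringing two separate molecules into one.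

I go to the geometry. The optimised saddle point, of endo shape, has C9-C4 at 2.17 Å and N7-C6 at 2.39 Å at the transition state. On the carbon-carbon distance, the forecast of 2.15 Å for C9-C4 was 0.02 Å too short, which counts as a hit. The forecast of 2.55 Å for N7-C6 was 0.16 Å too long.

How far has each bond come? I need a convention here: the charges are IAO charges and the bond orders are of Wiberg's kind, in the IAO basis, at B3LYP-D3(BJ)/def2-SVP. I find a C9-C4 bond order of 0.38 at the transition state and an N7-C6 bond order of 0.22. As for which bond has the advantage there, the blind forecast that C9-C4 would be further along than N7-C6 at the transition state has the numbers leaning in its favour: they put C9-C4 ahead, though not by enough on every measure for a firm call. The sequence over the whole path is a separate question, and along the path C9-C4 changes before N7-C6. I also note that the path runs in one stage.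

Which way do electrons flow? In the calculation, partner A has given up 0.12 e of charge at the transition state.

Only now the energy. The ground rules: barriers are counted from the separated molecules; unless something else is named they are given in free energy (harmonic, 1 M), in the gas phase, at ωB97M-V/def2-TZVP//B3LYP-D3(BJ)/def2-SVP. The climb comes out as a 21.0 kcal/mol barrier in free energy (harmonic, 1 M) above the separated molecules at ωB97M-V/def2-TZVP//B3LYP-D3(BJ)/def2-SVP in the gas phase. Where does the step end? The ring closure has a reaction energy in free energy (harmonic, 1 M) between the separate, relaxed molecules of the two sides at ωB97M-V/def2-TZVP//B3LYP-D3(BJ)/def2-SVP in the gas phase that comes to -28.7 kcal/mol. Back to the height of the saddle point: the blind forecast of 26.0 kcal/mol for the barrier in free energy (harmonic, 1 M) above the separated molecules at ωB97M-V/def2-TZVP//B3LYP-D3(BJ)/def2-SVP in the gas phase was 5.0 kcal/mol too high.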